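`C/[CH:9]=[CH:4]/[CH2:6][O:7]/[CH:5]=[CH:1]/F>>C[C@H:9]([CH:4]=[CH2:6])[C@@H:1](F)[CH:5]=[O:7]`

`C/[CH:9]=[CH:4]/[CH2:6][O:7]/[CH:5]=[CH:1]/C1CC1>>C[C@H:9]([CH:4]=[CH2:6])[C@@H:1](C1CC1)[CH:5]=[O:7]`

The pair shown is made of two reactions of a single class: from left to right as drawn, a Claisen-type [3,3]-sigmatropic rearrangement of an allyl vinyl or allyl aryl ether, sulfide or amine each time.

The fluoro member has a fluorine atom on C1 where the cyclopropyl member has a cyclopropyl group, bonded to C1 through one ring carbon; that swap is the single change between the two drawings. On the left-hand side of each reaction stands an open-chain ether. Its oxygen, O7, holds two arms. One arm is C5, double-bonded to C1. The other is the methylene carbon C6, joined to C4, which is double-bonded to C9, and C9 bears a methyl group. On the right-hand side stands an open-chain aldehyde: C5 is the aldehyde carbon, O7 its oxygen, and C1 stands between C5 and C9, while C9 carries the methyl group and a vinyl group made of C4 and C6. The right-hand side has a new bond, C1-C9, and O7-C6 is gone. C5-O7 rises to a double bond, and so does C6-C4. C1-C5 drops to a single bond, and so does C4-C9. On both sides the changed group stands directly on an atom whose bonds change. On the left-hand side, C1 is the outer carbon of the double bond to C5; on the right-hand side, C1 holds the group, a hydrogen, C5 and C9.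

What is compared throughout is the electronic reaction energy in the gas phase; lower means more negative or less positive, and a lower member is named only where the two differ by more than 1.0 kcal/mol; right-hand side less left-hand side, taken between the reactant and the product, each at its lowest located minimum: that is either member's reaction energy; structures are not part of the comparison: reactants and products are those optimised at B3LYP-D3(BJ)/def2-SVP for both levels.

The reaction energies at M06-2X/def2-TZVP are -18.0 kcal/mol (the fluoro member) and -12.8 kcal/mol (the cyclopropyl member); the two differ by 5.2 kcal/mol, with the fluoro member the lower.

Taken at ωB97M-V/def2-TZVP, the reaction energy is -21.0 kcal/mol in the fluoro member's case and -15.7 kcal/mol in the cyclopropyl member's: the fluoro member is lower in reaction energy by 5.3 kcal/mol.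

Subtracting the fluoro member's reaction energy from the cyclopropyl member's gives the energy of a formal exchange: the cyclopropyl member's reaction forwards, the fluoro member's backwards.

The shifts from M06-2X/def2-TZVP to ωB97M-V/def2-TZVP are -3.0 kcal/mol (the fluoro member) and -2.9 kcal/mol (the cyclopropyl member); the difference was +5.2 kcal/mol and becomes +5.3 kcal/mol: a change of 0.1 kcal/mol.

For this class the count runs over 1,459 pairs, which draw on 1,490 reactions: a reaction energy shifts by 2.6 kcal/mol in the median, a difference by 0.3 kcal/mol (sizes only); eight in ten differences change by 0.5 kcal/mol at most; 1,037 pairs can be ranked at M06-2X/def2-TZVP, and at ωB97M-V/def2-TZVP the ranking is unchanged in 982, reversed in none and lost, as too close, in 55; that count includes this pair.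

For a pair of the class that was not counted, take the difference at ωB97M-V/def2-TZVP to be its value at M06-2X/def2-TZVP: within 0.5 kcal/mol of that value eight times out of ten; of the 1,037 ranked pairs the ranking survives in 982; one reaction energy alone shifts by 2.6 kcal/mol in the median, at least double the 0.3 kcal/mol of a difference; whether either level is right in itself, these counts do not say.

Carried over unchanged, this pair's difference would be off by 0.1 kcal/mol, within the 0.5 kcal/mol allowed; and the fluoro member keeps the lower reaction energy from M06-2X/def2-TZVP to ωB97M-V/def2-TZVP.

How often such an estimate holds was counted on some computed cases of the class; for further cases it may hold less often.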